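`COc1ccc(-[c:7]2[n:5][n:2][cH:9][n:6][n:10]2)cc1.C[C:11]#[CH:3]>>COc1ccc([C@@:7]23[N:5]=[N:2][C@@H:9]([N:6]=[N:10]2)[CH:3]=[C:11]3C)cc1`

`Br[c:7]1[n:5][n:2][cH:9][n:6][n:10]1.C[C:11]#[CH:3]>>C[C:11]1=[CH:3][C@H:9]2[N:2]=[N:5][C@:7]1(Br)[N:10]=[N:6]2`

The pair shown is made of two reactions of a single class: each time, from left to right as drawn, a Diels-Alder reaction of an azine with an alkyne.

The one change between the structures sits on C7: the 4-methoxyphenyl member carries a 4-methoxyphenyl group there, the bromo member a bromine atom. On the left-hand side of each reaction stand two molecules. One is a six-membered ring of four nitrogens and two carbons, running C7, N5, N2, C9, N6, N10 and back to C7. The other is propyne, with the triple bond C11-C3 and a methyl group on C11. On the right-hand side stands one molecule, a bicycle: C7 and C9 are the two bridgeheads, joined by three bridges of two atoms each, N5-N2, N10-N6 and C11-C3.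

In both members two new bonds appear, C7-C11 and C9-C3. No connection between two atoms is gone; the bonds of the old ring are rewritten. C7-N5, C7-N10, N2-C9 and N6-C9 drop to single bonds, N5-N2 and N10-N6 rise to double bonds, and C11-C3 goes from triple to double.

The changed group sits right on a reacting atom on both sides: on the ring carbon C7 on the left, on the bridgehead C7 on the right. In the bromo member the bromine is attached directly to C7. In the 4-methoxyphenyl member a benzene ring is attached to C7 through one of its carbons, and the methoxy group sits at the opposite end of that benzene ring, away from every atom whose bonds change.

The same structures, those optimised in the gas phase, are used in both media; the reaction energies compared are electronic ones, from the single level B3LYP-D3(BJ)/def2-SVP; right-hand side less left-hand side, taken between the separate, relaxed molecules of the two sides: that is either member's reaction energy; two reaction energies within 1.0 kcal/mol of each other are too close to call; otherwise the more negative one is named as the lower.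

For the reaction energy in the gas phase the calculation returns -33.7 kcal/mol for the 4-methoxyphenyl member and -39.8 kcal/mol for the bromo member: the bromo member is lower in reaction energy by 6.1 kcal/mol.

In a conductor-like polarizable continuum model of toluene the reaction energy of the 4-methoxyphenyl member is -31.9 kcal/mol and that of the bromo member -37.9 kcal/mol: a difference of 6.0 kcal/mol, and the bromo member lies lower.

Subtracting the 4-methoxyphenyl member's reaction energy from the bromo member's gives the energy of a formal exchange: the bromo member's reaction forwards, the 4-methoxyphenyl member's backwards.

On going from the gas phase to the conductor-like model of toluene the reaction energy of the 4-methoxyphenyl member shifts by +1.8 kcal/mol, the one of the bromo member by +1.9 kcal/mol; that takes the difference from -6.1 kcal/mol to -6.0 kcal/mol: a change of 0.1 kcal/mol.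

Within the class (100 counted pairs from 84 reactions), a pair's difference changes by a median of 0.2 kcal/mol, against 1.9 kcal/mol for a reaction energy alone, both as sizes; in eight pairs out of ten the change is 0.4 kcal/mol or less; for the 82 pairs that can be ranked in the gas phase, the ranking in the conductor-like model of toluene is the same in 78, reversed in none and too close to call in 4; this pair is one of the pairs counted for the class.

Looking ahead to the next pair of this class, take the difference as it stands in the gas phase and use that value in the conductor-like model of toluene: eight pairs out of ten stay within 0.4 kcal/mol; of the 82 ranked pairs the ranking survives in 78; for a single reaction energy the median shift is 1.9 kcal/mol: at least twice a difference's 0.2 kcal/mol; the counts compare one setting with the other and give no verdict on the continuum model.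

Carried over unchanged, this pair's difference would be off by 0.1 kcal/mol, within the 0.4 kcal/mol allowed; the ranking is the same both times: the bromo member lies lower in the gas phase and in the conductor-like model of toluene.

How often such an estimate holds was counted on some computed cases of the class; for further cases it may hold less often.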